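Start with what hangs on the reacting atoms of `c1cc([C@@H:7]([O:5][CH:8]=[CH2:4])[CH:3]=[CH2:2])ccn1`. C7 carries three things: the ether oxygen O5, a vinyl group made of C3 and C2, and a pyridine ring joined through the ring carbon opposite the nitrogen. O5 in turn bears its own vinyl group, C8 and C4, and both alkene ends, C2 and C4, are plain methylene carbons. To reach `c1cc(/[CH:7]=[CH:3]/[CH2:2][CH2:4][CH:8]=[O:5])ccn1`, C4-C2 forms and O5-C7 breaks. C8-O5 rises to a double bond and so does C7-C3, while C4-C8 drops to a single bond and C3-C2 drops to a single bond. At the transition state the reacting atoms form a ring of six atoms in a chair shape.

The forecaster reasoned that C7 would take on some radical or cationic character as its bond to oxygen loosens. It thought that the pyridine ring should steady this by conjugation, and it expected the ring nitrogen to temper the help without cancelling it. The barrier was therefore expected to lie somewhat under that of an allyl vinyl ether without substituents. For the energy of reaction, the forecaster argued that trading an alkene and an ether link for a carbonyl group should pay well, and it expected the new alkene next to the pyridine ring to add a further gain.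

A word on conventions before any height is quoted: unless something else is named, an energy here is an electronic energy at ωB97M-V/def2-TZVP on geometries from B3LYP-D3(BJ)/def2-SVP in the gas phase, and a barrier is counted from the reactant at its lowest located minimum. For this saddle point the calculation finds a barrier in electronic energy above the reactant at its lowest located minimum at ωB97M-V/def2-TZVP//B3LYP-D3(BJ)/def2-SVP in the gas phase that comes to 30.8 kcal/mol. On the height of the climb, the blind forecast of 26.0 kcal/mol for the barrier in electronic energy above the reactant at its lowest located minimum at ωB97M-V/def2-TZVP//B3LYP-D3(BJ)/def2-SVP in the gas phase came out 4.8 kcal/mol too low. The two sides of the equation are separated by a reaction energy in electronic energy between the separate, relaxed molecules of the two sides at ωB97M-V/def2-TZVP//B3LYP-D3(BJ)/def2-SVP in the gas phase that comes to -19.8 kcal/mol. The blind forecast of -22.0 kcal/mol for the reaction energy in electronic energy between the separate, relaxed molecules of the two sides at ωB97M-V/def2-TZVP//B3LYP-D3(BJ)/def2-SVP in the gas phase came out 2.2 kcal/mol too low.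

The starting point of the count can be changed. Taking the other zero, one obtains a barrier in electronic energy above the minimum at the reactant end of the path at ωB97M-V/def2-TZVP//B3LYP-D3(BJ)/def2-SVP in the gas phase that comes to 29.3 kcal/mol.

The method can be changed as well, with the geometries kept: the barrier in electronic energy above the reactant at its lowest located minimum in the gas phase, always with the saddle point and the minima on both sides as optimised at B3LYP-D3(BJ)/def2-SVP, comes to 24.9 kcal/mol at B3LYP-D3(BJ)/def2-SVP, 31.8 kcal/mol at M06-2X/def2-TZVP, 32.7 kcal/mol at ωB97X-D/def2-SVP and 30.8 kcal/mol at ωB97M-V/def2-TZVP. In terms of shifts, set against B3LYP-D3(BJ)/def2-SVP, M06-2X/def2-TZVP//B3LYP-D3(BJ)/def2-SVP raises the barrier, counted from the reactant at its lowest located minimum, by 6.8 kcal/mol, both in electronic energy in the gas phase. Likewise, set against B3LYP-D3(BJ)/def2-SVP, ωB97X-D/def2-SVP//B3LYP-D3(BJ)/def2-SVP raises the barrier, counted from the reactant at its lowest located minimum, by 7.8 kcal/mol, both in electronic energy in the gas phase.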